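What exactly changes in this molecule between the two sides of the arrow? Start with what sits at the reacting atoms in the drawing: `c1cc[c:3]([N+:4]#[C-:8])c(C2CC2)c1>>c1cc[c:3]([C:8]#[N:4])c(C2CC2)c1`. As drawn, from left to right, this step is a rearrangement of an isocyanide to a nitrile.

On the left stands `[C-:8]#[N+:4][c:3]1ccccc1C1CC1`, a single molecule built on a benzene ring. Its ring carbon C3 carries the isocyano group through the nitrogen, N4. That nitrogen bears a formal positive charge, and the terminal carbon of the group, C8, bears a formal negative charge and no hydrogen. The ring carbon right next to C3 carries a cyclopropyl group, a three-membered carbon ring attached through one of its own carbons; none of the atoms in that group has a label.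

On the right stands `[N:4]#[C:8][c:3]1ccccc1C1CC1`, again a single molecule and an isomer of the first. Here the cyano group sits on C3 through its carbon, C8, and N4 is the terminal atom. Neither C8 nor N4 bears a formal charge on this side.

Compare the two drawings bond by bond, and one bond is new while one is gone. C3-C8 forms, a new carbon-carbon bond at the ring. C3-N4 breaks, and with it the link between the ring and nitrogen is gone. Both changes meet at C3.

In this class one molecule becomes another; each reaction energy is the difference between the reactant and the product, each at its lowest located minimum: what the product side has, less what the reactant side has; a single level serves throughout, B3LYP-D3(BJ)/def2-SVP in the gas phase, for geometries and harmonic frequencies too; free energies are for ideal gases at 298.15 K, each species at 1 atm. For this step the calculation gives a reaction energy of -19.5 kcal/mol in electronic energy and of -19.2 kcal/mol in free energy: its correction is +0.3 kcal/mol. The number of molecules stays the same, so translation and nearly all rotation carry over: the entropy term alone comes to +0.1 kcal/mol; the rest of the correction, +0.2 kcal/mol, is zero-point energy and thermal enthalpy. Leaving the class aside and counting all 14,077 computed steps in which one molecule becomes another, none larger than 26 non-hydrogen atoms, the correction has a median of 0.0 kcal/mol, and four in five lie between -1.7 kcal/mol and +2.8 kcal/mol; a step of an unknown class can go by its electronic reaction energy alone, give or take 2.8 kcal/mol. +0.4 kcal/mol is the median correction of 192 counted steps of this one class; four in five of them lie from +0.1 kcal/mol to +0.5 kcal/mol; this step's own correction lies inside that range. The finer rule puts the reaction energy in free energy of a further step of the class at its electronic reaction energy plus 0.4 kcal/mol, margin 0.3 kcal/mol (how far that range reaches from its median); neither margin says how accurate a reaction energy is at this level: each measures the spread of the correction. This step by the coarser rule: -19.5 kcal/mol unchanged, against -19.2 kcal/mol from the calculation, a gap of 0.3 kcal/mol, inside that rule's margin of 2.8 kcal/mol. The class's rule, worked likewise: -19.5 kcal/mol plus 0.4 kcal/mol gives -19.1 kcal/mol, 0.1 kcal/mol from the computed -19.2 kcal/mol, inside the class's margin of 0.3 kcal/mol; of the two the class's rule lands nearer.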